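`C[N:3]=[N+:9]=[N-:1].c1ccc(C[C:2]#[CH:4])nc1`

Two bonds have to be made: N3-C4 and N1-C2. None has to be broken. I write the step down. `C[N:3]=[N+:9]=[N-:1].c1ccc(C[C:2]#[CH:4])nc1>>C[n:3]1[n:9][n:1][c:2](Cc2ccccn2)[cH:4]1`. The step drawn here, read from left to right, is a 1,3-dipolar cycloaddition of an azide to an alkyne.

Now I read the left side atom by atom. The azide `C[N:3]=[N+:9]=[N-:1]` is a chain of three nitrogens. N3 carries the methyl group. N9 stands in the middle with the formal plus charge. N1 stands at the open end with the formal minus charge. The alkyne `[CH:4]#[C:2]Cc1ccccn1` has its triple bond between C2 and C4. C4 is the terminal carbon and bears the hydrogen. C2 bears the methylene group, and that methylene group links to a six-membered ring with one nitrogen in it.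

I pair the atoms off by their labels. N3 goes to C4. N1 goes to C2. The product `C[n:3]1[cH:4][c:2](Cc2ccccn2)[n:1][n:9]1` has a five-membered ring with three nitrogens in it. The methyl group stays on N3, and the methylene group stays on C2. C4 keeps its hydrogen.

The structures are settled, and I turn to the path. Unless something else is named, barriers are counted from the complex of the two partners and given in electronic energy, in the gas phase, at B3LYP-D3(BJ)/def2-SVP. The bond orders are of Wiberg's kind, in the IAO basis.

I start at the reactant end and watch the pairs N3 and C4, N1 and C2. The point at 24% of the stretch of the path in which the bonds change has an electronic energy at B3LYP-D3(BJ)/def2-SVP in the gas phase of 18.8 kcal/mol above the complex of the two partners, with 2.22 Å for N3-C4 (bond order 0.22), 2.28 Å for N1-C2 (0.21).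

Where does the transition state lie? 30% of the stretch of the path in which the bonds change lies before the transition state. The climb to it comes out as a barrier of 19.3 kcal/mol in electronic energy above the complex of the two partners at B3LYP-D3(BJ)/def2-SVP in the gas phase. Beside it stands a barrier of 23.4 kcal/mol in electronic energy above the complex of the two partners at ωB97M-V/def2-TZVP//B3LYP-D3(BJ)/def2-SVP in the gas phase.

How far have the two forming bonds come at that saddle point? The two forming bonds have made 22% of their change in bond order at the transition state, on average: by that measure (under 40% early, over 60% late) it is early; where it lies on the way, in per cent of the stretch, is another measure.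

Does N3-C4 stand further on than N1-C2 there, or the reverse? At the transition state, N3-C4 and N1-C2 are about equally far along.

Do the two bonds change together or one after the other? Along the path N3-C4 and N1-C2 change together.

Where on the stretch does each reach the middle of its change? N3-C4 reaches half of its change at 54% of the stretch of the path in which the bonds change, and N1-C2 reaches half of its change at 56% of that stretch. The path has a single stage.

I go on past the saddle point and look at N3-C4 and N1-C2 again, toward the close of the stretch. The point at 98% of the stretch of the path in which the bonds change has an electronic energy at B3LYP-D3(BJ)/def2-SVP in the gas phase of 50.0 kcal/mol below the complex of the two partners, with 1.44 Å for N3-C4 (bond order 1.18), 1.42 Å for N1-C2 (1.25). The point at 98% of that stretch is not the path's end: its energy stands 21.6 kcal/mol above the minimum at the product end of the path. For the whole step the calculation gives a -71.6 kcal/mol reaction energy in electronic energy between the minima at the two ends of the path at B3LYP-D3(BJ)/def2-SVP in the gas phase.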